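Let's put the step on the board and read it slowly: `C/[N+:10]([CH2-:6])=[CH:2]\[C:9](C)=[O:4].CC(=O)N[CH:3]=[CH2:5]>>CC(=O)N[C@H:3]1[CH2:6][N:10](C)[C@@H:2]([C:9](C)=[O:4])[CH2:5]1`.

On the left partner, N10 carries a methyl group and a formal positive charge, and it stands between two carbons. One of them, C6, is a methylene end with the formal negative charge. The other, C2, bears an acetyl group, whose carbonyl is C9 and O4. On the right partner, C3 carries the acetamido group through its nitrogen, and C5 is a methylene end.

The step drawn here, read from left to right, is a 1,3-dipolar cycloaddition of an azomethine ylide to an alkene.

The drawing pairs the ends: C2-C5 forms and C6-C3 forms, and C5-C3 and C2-N10 each drop to a single bond. In the product as drawn, C2, C5, C3, C6 and N10 make a five-membered ring, with the acetyl group on C2, the acetamido group on C3 and the methyl group on N10.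

We look at one saddle point for this step, and its shape is endo, with the C9-O4 carbonyl group s-cis to the reacting C2-N10 double bond. It and the minima on both sides were optimised at B3LYP-D3(BJ)/def2-SVP, in the gas phase. Every other level we take up is a single point on those structures. Three questions now stand on the board. How high is the saddle point at the level of its own optimisation? From which starting point do we count? And what number comes out at each other level?

Unless something else is named, barriers are counted from the separated molecules and given in electronic energy, in the gas phase, at B3LYP-D3(BJ)/def2-SVP. On that convention the calculation gives a barrier of 1.4 kcal/mol at B3LYP-D3(BJ)/def2-SVP in the gas phase, in electronic energy, above the separated molecules. For the whole step, left side to right side, we have a -51.6 kcal/mol reaction energy at B3LYP-D3(BJ)/def2-SVP in the gas phase, in electronic energy, between the separate, relaxed molecules of the two sides.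

What if we start the count from the complex of the two partners? Then we have a barrier of 15.3 kcal/mol at B3LYP-D3(BJ)/def2-SVP in the gas phase, in electronic energy, above the complex of the two partners. Counted from the complex of the two partners the barrier in electronic energy at B3LYP-D3(BJ)/def2-SVP in the gas phase is 13.9 kcal/mol higher than counted from the separated molecules. Keep basis-set superposition in mind: with a double-zeta basis, partners that sit close use each other's basis functions, so the complex and the saddle point both come out a few kcal/mol too low relative to the separated molecules.

Now we keep every structure as it stands. Let's take the level with the same basis set first: B3LYP/def2-SVP. For the saddle point these structures yield a barrier of 11.5 kcal/mol at B3LYP/def2-SVP//B3LYP-D3(BJ)/def2-SVP in the gas phase, in electronic energy, above the separated molecules. Across the whole step we get a -43.0 kcal/mol reaction energy at B3LYP/def2-SVP//B3LYP-D3(BJ)/def2-SVP in the gas phase, in electronic energy, between the separate, relaxed molecules of the two sides. Set against B3LYP-D3(BJ)/def2-SVP, B3LYP/def2-SVP//B3LYP-D3(BJ)/def2-SVP raises the barrier, counted from the separated molecules, by 10.1 kcal/mol; both barriers are in electronic energy in the gas phase.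

That leaves ωB97X-D/def2-TZVP, which has another functional and another basis set in its name. What does this level give for our saddle point? The calculation has a barrier of 5.8 kcal/mol at ωB97X-D/def2-TZVP//B3LYP-D3(BJ)/def2-SVP in the gas phase, in electronic energy, above the separated molecules. For the whole step it has a -56.1 kcal/mol reaction energy at ωB97X-D/def2-TZVP//B3LYP-D3(BJ)/def2-SVP in the gas phase, in electronic energy, between the separate, relaxed molecules of the two sides. Set against B3LYP-D3(BJ)/def2-SVP, ωB97X-D/def2-TZVP//B3LYP-D3(BJ)/def2-SVP raises the barrier, counted from the separated molecules, by 4.4 kcal/mol; both barriers are in electronic energy in the gas phase.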